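`[H]/N=[C:4](\[O:7]N)[NH:8][CH2:9]C`

Two bonds have to break, C9-N8 and C4-O7, and one new bond, C9-O7, has to form. The starting molecule is `[H]/N=[C:4](\[O:7]N)[NH:8][CH2:9]C`. In it C4 carries three heteroatoms: an imine nitrogen, the oxygen O7 with its amino group, and the nitrogen N8, which bears the ethyl group through C9.

What does the step do to the ethyl group? It leaves N8 and arrives at O7, and the ethyl group ends up in `C[CH2:9][O:7]N`. O7 gives up its place on C4 in the same step, so the molecule falls into two parts. The other part is `N=[C:4]=[NH:8]`, in which N8-C4 rises to a double bond.

Which atoms take part at the saddle point? C9, N8, C4 and O7 are joined in a chain in the starting molecule, and the new bond links the two ends of that chain. At the transition state the reacting atoms form a ring of four atoms.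

Where do the geometries come from? The saddle point and the minima on both sides of it were optimised at one level, and every other level named below is a single point on those structures. For the energies, the level is B3LYP-D3(BJ)/def2-SVP in the gas phase and the energies are given in electronic energy, unless something else is named; a barrier is counted from the minimum at the reactant end of the path.

How high is the barrier at each of the three levels? In the calculation, with the saddle point and the minima on both sides kept as optimised at B3LYP-D3(BJ)/def2-SVP, the barrier in electronic energy above the minimum at the reactant end of the path in the gas phase comes to 85.3 kcal/mol at B3LYP-D3(BJ)/def2-SVP, 86.1 kcal/mol at B3LYP/def2-SVP and 87.2 kcal/mol at ωB97M-V/def2-TZVP.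

What separates the two ends of the path? The geometry's own level yields a reaction energy of 16.4 kcal/mol in electronic energy between the minima at the two ends of the path at B3LYP-D3(BJ)/def2-SVP in the gas phase. The same functional taken by itself has a reaction energy of 14.4 kcal/mol in electronic energy between the minima at the two ends of the path at B3LYP/def2-SVP//B3LYP-D3(BJ)/def2-SVP in the gas phase. The third level comes to a reaction energy of 16.4 kcal/mol in electronic energy between the minima at the two ends of the path at ωB97M-V/def2-TZVP//B3LYP-D3(BJ)/def2-SVP in the gas phase.

How do the other two barriers stand against the one at the geometry's own level? For the second level, set against B3LYP-D3(BJ)/def2-SVP, B3LYP/def2-SVP//B3LYP-D3(BJ)/def2-SVP moves the barrier, counted from the minimum at the reactant end of the path, by 0.8 kcal/mol, which counts as about the same, both in electronic energy in the gas phase.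

And the third level? Here, set against B3LYP-D3(BJ)/def2-SVP, ωB97M-V/def2-TZVP//B3LYP-D3(BJ)/def2-SVP raises the barrier, counted from the minimum at the reactant end of the path, by 1.9 kcal/mol, both in electronic energy in the gas phase.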